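The bonds that have to be made and broken carry their atom labels in the reaction as drawn: `[CH3:4][OH:5].c1ccc(/[N:8]=[CH:9]/c2cccnc2)cc1>>[CH2:4]=[O:5].c1ccc([NH:8][CH2:9]c2cccnc2)cc1`. As drawn, from left to right, this step is an uncatalysed transfer of two hydrogens from an alcohol to an imine.

Two bonds form, H4-C9 and H5-N8, and two break, H4-C4 and O5-H5. On the left stand methanol, `[CH3:4][OH:5]`, and an imine, `[CH:9](=[N:8]\c1ccccc1)/c1cccnc1`. In methanol, C4 carries three hydrogens, H4 among them, and is bonded to O5, which carries H5. In the imine, N8 is double-bonded to C9; N8 bears a phenyl group, and C9 bears one hydrogen and a pyridine ring. That ring has six atoms, one of them nitrogen, and a single ring carbon separates the ring nitrogen from the carbon of attachment. The phenyl group is a ring of six carbons. On the right stand formaldehyde, `[CH2:4]=[O:5]`, and an amine, `c1ccc([NH:8][CH2:9]c2cccnc2)cc1`. H4 passes from C4 to C9, and H5 passes from O5 to N8. The two hydrogens leave neighbouring atoms, C4 and O5, and arrive at neighbouring atoms, C9 and N8. C4-O5 rises to a double bond, and C9-N8 drops to a single bond. Formaldehyde has two hydrogens on C4 and none on O5. In the amine, C9 is a methylene carbon between N8 and the pyridine ring, and N8 carries the former H5 and the phenyl group. Each of the four species is drawn without formal charge.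

The geometries come from B3LYP-D3(BJ)/def2-SVP and stay the same at both levels; a reaction energy is the difference between the separate, relaxed molecules of the two sides; the energies are electronic, in the gas phase. From M06-2X/def2-TZVP to ωB97M-V/def2-TZVP this step's reaction energy goes from 1.9 kcal/mol to 0.2 kcal/mol; that is a shift of -1.7 kcal/mol. Among the 168 steps counted for this class, shifts run from -1.6 kcal/mol to -0.9 kcal/mol in eight cases of ten, with a median of -1.2 kcal/mol; this step is among those counted and lies under that span. As to a further step of the class, take 1.2 kcal/mol off its reaction energy at M06-2X/def2-TZVP to estimate the one at ωB97M-V/def2-TZVP, with a margin of 0.4 kcal/mol, that span's farthest reach from its median; the margin is on the shift between the two levels alone, not on how accurate either level is. Applied to this step, the rule turns 1.9 kcal/mol into 0.7 kcal/mol (less 1.2 kcal/mol), against 0.2 kcal/mol at ωB97M-V/def2-TZVP, 0.5 kcal/mol away, outside the margin.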